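How high is the barrier in this cobalt complex? We put the step on the board and start from the drawing.

`[CoH:1]<-1(<-[C-:5]#[O+])(<-[P:3](C)(C)C)(<-[CH:6](C(c2[nH]c3ccccc3c2/C=c2/c([nH]c(=C)c(=O)[nH]2)=O)(C)C)=[CH2:4]1)<-[C-]#[O+]>>[Co:1](<-[P:3](C)(C)C)(<-[C-]#[O+])([C@H:6]([CH3:4])C(C)(c1c(/C=c2\[nH]c(=O)c(=C)[nH]c2=O)c2c([nH]1)cccc2)C)<-[C-:5]#[O+]`

Behind both energies and geometries stands a neural network potential named OrbMol v2; OrbMol v2 was fitted to ωB97M-V/def2-TZVPD, and a small network taught at that level on similar steps corrected both geometries and energies. Now we read the starting structure, beginning at the metal. An arrow shows a ligand atom that lends electrons to the metal, and arrows from neighbouring carbons stand together for one side-on hold. On that reading, Co1 holds H1 directly and holds the alkene through C6 and C4. In the starting complex Co1 holds trimethylphosphine and two carbon monoxide ligands. The alkene is a terminal one: C4 is a methylene carbon, and C6 bears a carbon with a pair of methyl groups. That carbon sits on an indole, and the indole carries, through a methine link, a diketopiperazine ring with an exocyclic methylene group. Indole and diketopiperazine stay as drawn on both sides of the step. In the final structure, C6 is bonded to Co1 as an alkyl carbon, and C4 has become a methyl group carrying the former H1. The step is a hydride shift from cobalt to the end carbon of a bound alkene. C4-H1 forms while Co1-H1 and Co1-C4 turn into an agostic contact.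

The drawing leaves questions open, and we write them on the board. Which spin state do we take? How does the alkene lie against the bond from Co1 to H1? Where does the phosphine stand on the metal as the hydrogen travels? Does H1 part from the metal at the end? Which other forms and groups enter the count?

We take the first of these at once. All three points were treated as singlets. The alkene starts turned across the bond from Co1 to H1 and has not fully lined up at the transition state. On Co1, P3 starts beside H1, and at the end it still stands beside H1. At the end H1 and C4 are held by Co1 in an agostic contact, which the drawing leaves out.

Next we follow the atoms that move, point by point. We begin with the new bond. At the saddle point C4-H1 is 1.62 Å, in the product form 1.16 Å. Then we check the bonds to the metal. Co1-H1 passes from 1.47 Å in the reactant form to 1.49 Å in the transition state and to 1.74 Å in the product form, and Co1-C4 is 2.05 Å in the reactant form, 2.08 Å at the saddle and 2.19 Å in the product form. The alkene carbons follow. C6-C4 moves from 1.40 Å in the reactant form to 1.41 Å at the saddle and to 1.50 Å in the product form, and Co1-C6 goes from 2.05 Å in the transition state to 1.96 Å in the product form. Among the spectators on cobalt we read the phosphine and a carbonyl. Co1-P3 is 2.17 Å in the reactant form, 2.21 Å at the saddle and 2.23 Å in the product form, and at the transition state Co1-C5 reads 1.77 Å; it is 1.79 Å in the reactant form and 1.74 Å in the product form.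

Now we turn to the energies. Barriers count from the starting form, in gas-phase electronic energy. The path climbs to a saddle point 12.9 kcal/mol above the start. A single initial conformer underlies the barrier. Counted from the start, the final form is 2.8 kcal/mol higher, and the board then gives a barrier that comes to 10.1 kcal/mol for the way back. Zero-point energy is left out of the electronic energies, and a hydrogen moves in this step. Forms with the ligands rearranged were not computed. No other reactive group of the molecule was examined. The drawing fixed which carbon ends on cobalt, and the calculation did not choose it.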